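`CCC(=O)[C@:8](C)([CH2:3][CH:7]=[CH2:4])[CH:5]=[CH2:2]`

A: Begin with the ring of six reacting atoms: C8, C3, C7, C4, C2, C5. In the reactant `CCC(=O)[C@:8](C)([CH2:3][CH:7]=[CH2:4])[CH:5]=[CH2:2]` the quaternary carbon C8 carries a methyl group, the propanoyl group, an allyl arm through C3 and a vinyl arm through C5.

B: Trace the changes for me around that ring.

A: C4-C2 forms between the two terminal methylene carbons. C3-C8 breaks. C7-C3 rises to a double bond and C8-C5 rises to a double bond. C4-C7 drops to a single bond, and C5-C2 drops to a single bond. The product is `CCC(=O)/[C:8](C)=[CH:5]\[CH2:2][CH2:4][CH:7]=[CH2:3]`, with the alkene at C8 now next to the carbonyl group.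

B: And the shape of the ring at the saddle point?

A: Boat, in the optimised structure.

B: Then the question is how high the saddle point lies. Before any figure: which energy, which level, counted from where?

A: The convention is this: unless something else is named, an energy here is an electronic energy at ωB97M-V/def2-TZVP on geometries from B3LYP-D3(BJ)/def2-SVP in the gas phase, and a barrier is counted from the reactant at its lowest located minimum.

B: Good. How high is it on those terms?

A: For this rearrangement the calculation gives a 44.6 kcal/mol barrier in electronic energy above the reactant at its lowest located minimum at ωB97M-V/def2-TZVP//B3LYP-D3(BJ)/def2-SVP in the gas phase.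

B: The molecule is a flexible chain. Does the path from the saddle point end, on the reactant side, in that same minimum?

A: The end of the path is a starting point of its own, and from there the same saddle point stands as a 40.6 kcal/mol barrier in electronic energy above the minimum at the reactant end of the path at ωB97M-V/def2-TZVP//B3LYP-D3(BJ)/def2-SVP in the gas phase.

B: Two zeros, one saddle point. Now hold the geometries and change the level. What does each give?

A: Side by side, with the saddle point and the minima on both sides kept as optimised at B3LYP-D3(BJ)/def2-SVP, the barrier in electronic energy above the reactant at its lowest located minimum in the gas phase comes to 34.3 kcal/mol at B3LYP-D3(BJ)/def2-SVP, 42.6 kcal/mol at M06-2X/def2-TZVP, 38.0 kcal/mol at PBE0-D3(BJ)/def2-TZVP, 44.2 kcal/mol at ωB97X-D/6-311+G(d,p) and 44.6 kcal/mol at ωB97M-V/def2-TZVP.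

B: And measured against the level that produced the geometries?

A: Taking the hybrid with dispersion, set against B3LYP-D3(BJ)/def2-SVP, PBE0-D3(BJ)/def2-TZVP//B3LYP-D3(BJ)/def2-SVP raises the barrier, counted from the reactant at its lowest located minimum, by 3.7 kcal/mol, both in electronic energy in the gas phase.

B: The next one?

A: Set against B3LYP-D3(BJ)/def2-SVP, M06-2X/def2-TZVP//B3LYP-D3(BJ)/def2-SVP raises the barrier, counted from the reactant at its lowest located minimum, by 8.3 kcal/mol, both in electronic energy in the gas phase.

B: And the range-separated one with the Pople basis?

A: There, set against B3LYP-D3(BJ)/def2-SVP, ωB97X-D/6-311+G(d,p)//B3LYP-D3(BJ)/def2-SVP raises the barrier, counted from the reactant at its lowest located minimum, by 9.9 kcal/mol, both in electronic energy in the gas phase.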